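Which groups sit on the reacting atoms in `c1cc([CH:3]=[CH2:7])cs1.Fc1c(F)c(F)c([C:10](=[O:2])[O:1][OH:8])c(F)c1F>>c1cc([C@@H:3]2[CH2:7][O:8]2)cs1.Fc1c(F)c(F)c([C:10]([OH:2])=[O:1])c(F)c1F`? C3 carries a thiophene ring, and C7 is a methylene end joined to C3 by a double bond. On the other partner, O8 carries H8 and is linked through O1 to C10, and C10 carries O2 and a ring with five fluorine atoms. Three bonds form, C7-O8, C3-O8 and H8-O2; two break, O8-H8 and O8-O1.

The step drawn here, read from left to right, is an epoxidation of an alkene by a peracid (the Prilezhaev reaction).

What can be inferred before any energy is known? From the structures one would expect the thiophene ring to push electron density into the double bond between C3 and C7. The forecaster reasoned that the five fluorine atoms would make O8 more electrophilic and the leaving fragment more stable. The forecaster concluded that the barrier should lie clearly below that of a plain alkene with a simple peracid. For the overall energy change, the forecaster reasoned that a weak oxygen-oxygen bond and a carbon-carbon pi bond would be traded for two strong carbon-oxygen bonds and a strong carbonyl bond, mistakenly counting as a gain a carbonyl that only replaces the peracid's own. It expected the new three-membered ring to give some of that back.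

Those are arguments, and they need a height to test them. What does "the barrier" mean here? Unless the sentence names something else, read every energy as electronic energy at ωB97M-V/def2-TZVP on geometries from B3LYP-D3(BJ)/def2-SVP in the gas phase and every barrier as measured from the separated molecules.

On that footing, the saddle point stands at a barrier of 19.8 kcal/mol at ωB97M-V/def2-TZVP//B3LYP-D3(BJ)/def2-SVP in the gas phase, in electronic energy, above the separated molecules. On the height of this climb, the blind forecast of 14.0 kcal/mol for the barrier in electronic energy above the separated molecules at ωB97M-V/def2-TZVP//B3LYP-D3(BJ)/def2-SVP in the gas phase came out 5.8 kcal/mol too low.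

A sceptic asks next whether the bare electronic figure is enough. Does vibration alter it? With zero-point energy, the calculation places the saddle point at a barrier of 19.7 kcal/mol at ωB97M-V/def2-TZVP//B3LYP-D3(BJ)/def2-SVP in the gas phase, in electronic energy with zero-point energy, above the separated molecules.

The enthalpy of activation is the difference in enthalpy between the saddle point and the starting molecules, with vibrational and thermal energy and the pressure-volume term included. For this step the climb comes to a barrier of 19.9 kcal/mol at ωB97M-V/def2-TZVP//B3LYP-D3(BJ)/def2-SVP in the gas phase, in enthalpy, above the separated molecules.

What happens once free energy is the measure? The saddle point then stands at a barrier of 30.1 kcal/mol at ωB97M-V/def2-TZVP//B3LYP-D3(BJ)/def2-SVP in the gas phase, in free energy (harmonic, 1 atm), above the separated molecules. How much hangs on the treatment of the low modes? The answer is a barrier of 32.8 kcal/mol at ωB97M-V/def2-TZVP//B3LYP-D3(BJ)/def2-SVP in the gas phase, in free energy (low modes after Grimme, 1 atm), above the separated molecules. And how much hangs on the standard state? The harmonic treatment gives a barrier of 28.2 kcal/mol at ωB97M-V/def2-TZVP//B3LYP-D3(BJ)/def2-SVP in the gas phase, in free energy (harmonic, 1 M), above the separated molecules. The remaining combination gives a barrier of 30.9 kcal/mol at ωB97M-V/def2-TZVP//B3LYP-D3(BJ)/def2-SVP in the gas phase, in free energy (low modes after Grimme, 1 M), above the separated molecules.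

Where does the step lead? The path ends with a reaction energy of -52.9 kcal/mol at ωB97M-V/def2-TZVP//B3LYP-D3(BJ)/def2-SVP in the gas phase, in electronic energy, between the minima at the two ends of the path. A second figure is a reaction energy of -51.3 kcal/mol at B3LYP-D3(BJ)/def2-SVP in the gas phase, in electronic energy, between the minima at the two ends of the path. A third figure is a reaction energy of -49.1 kcal/mol at ωB97M-V/def2-TZVP//B3LYP-D3(BJ)/def2-SVP in the gas phase, in electronic energy, between the separate, relaxed molecules of the two sides. The blind forecast of -58.0 kcal/mol for the reaction energy in electronic energy between the separate, relaxed molecules of the two sides at ωB97M-V/def2-TZVP//B3LYP-D3(BJ)/def2-SVP in the gas phase came out 8.9 kcal/mol too low.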